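The bonds to be made and broken stand in the reaction `c1coc([C:9]2=[CH:3][CH2:4][CH2:8][CH:5]=[CH:2]2)c1.[CH2:7]=[CH2:13]>>c1coc(-[c:9]2[cH:2][cH:5][cH:8][cH:4][cH:3]2)c1.[CH3:7][CH3:13]`: H4-C7 and H8-C13 form, H4-C4 and C8-H8 break. The step drawn here, read from left to right, is a transfer of two hydrogens from a dihydroarene to an alkene, drawn as one step. The dihydroarene on the left is a cyclohexadiene carrying a furan ring: a six-membered carbon ring with the double bonds C9-C3 and C5-C2, whose inner ends C9 and C2 are neighbours. The furan ring is attached at C9 through its carbon next to the ring oxygen, and C9 bears no hydrogen. C4 and C8, the two saturated ring atoms, are neighbours, and each bears two hydrogens: H4 and a further one on C4, H8 and a further one on C8. C3 and C5 flank them, and each of these bears one hydrogen, as does C2. The alkene is ethene, with C7 and C13 doubly bonded and two hydrogens on each carbon. On the right, H4 passes from C4 to C7 and H8 passes from C8 to C13. C7-C13 drops to a single bond, and the molecule is ethane, with three hydrogens on each carbon. The other product is a phenylfuran, whose six-membered carbon ring is a benzene ring with one hydrogen each on C4 and C8. C4-C8, C4-C3 and C8-C5, drawn single on the left, are bonds of that benzene ring. C9-C3 and C5-C2, drawn double on the left, belong to the same ring. By reaction energy is meant the difference between the separate, relaxed molecules of the two sides; the energies are electronic, in the gas phase; the geometries come from B3LYP-D3(BJ)/def2-SVP and stay the same at both levels. For this step the calculation gives a reaction energy of -40.5 kcal/mol at M06-2X/def2-TZVP and of -39.6 kcal/mol at ωB97M-V/def2-TZVP; the shift is +0.9 kcal/mol. Among the 42 steps counted for this class, the shift has its median at +0.6 kcal/mol; +0.4 kcal/mol to +0.8 kcal/mol holds eight of ten; this step, one of those counted, lies over that span. On a further step of the class, its reaction energy at M06-2X/def2-TZVP plus 0.6 kcal/mol stands for the one at ωB97M-V/def2-TZVP, with a margin of 0.2 kcal/mol, that span's farthest reach from its median; such a margin covers the move from one level to the other and says nothing of the error left at the second. On this step: -40.5 kcal/mol plus 0.6 kcal/mol gives -39.9 kcal/mol; at ωB97M-V/def2-TZVP the calculation gives -39.6 kcal/mol, 0.3 kcal/mol away, outside the margin.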